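The frontier orbitals of the two molecules in `CC(=O)[C:3]#[N+:4][S-:8].Fc1cccc([CH:1]=[O:9])c1>>CC(=O)[C:3]1=[N:4][S:8][O:9][C@H:1]1c1cccc(F)c1` are the place to start. Partner A is `CC(=O)[C:3]#[N+:4][S-:8]`, which bears C3, N4 and S8, and partner B is `[O:9]=[CH:1]c1cccc(F)c1`, which bears C1 and O9. Partner A has the HOMO of partner A at -6.5 eV at B3LYP-D3(BJ)/def2-SVP and the LUMO of partner A at -2.7 eV at B3LYP-D3(BJ)/def2-SVP. Partner B has the HOMO of partner B at -7.3 eV at B3LYP-D3(BJ)/def2-SVP and the LUMO of partner B at -2.2 eV at B3LYP-D3(BJ)/def2-SVP. How wide is each of the two possible pairings of filled and empty orbital? The calculation finds a gap of 4.4 eV from the HOMO of partner A to the LUMO of partner B at B3LYP-D3(BJ)/def2-SVP, and opposite it a gap of 4.6 eV from the HOMO of partner B to the LUMO of partner A at B3LYP-D3(BJ)/def2-SVP. Which partner actually gives electrons to the other is a question for the saddle point, once its structure is known.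

The step drawn here, read from left to right, is a 1,3-dipolar cycloaddition of a nitrile sulfide to a carbonyl group. This way round is one of two ways in which these two partners could add; calculation alone does not settle which way such partners take in an experiment.

Which bonds have to change? The drawing answers this directly. C3 carries the acetyl group and is triply bonded to N4, which in turn is bonded to S8. C1 is the aldehyde carbon, bonded to the fluorophenyl ring and doubly bonded to O9. Two bonds form, C3-C1 and S8-O9. C3-N4 drops to a double bond, and C1-O9 drops to a single bond. The atoms C3, N4, S8, O9 and C1 then make up the five-membered ring of the product, `CC(=O)C1=NSO[C@H]1c1cccc(F)c1`.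

What does the saddle point between these two ends look like? The optimised structure has a single imaginary frequency of 428i cm-1 and lengths of 1.93 Å for C3-C1 and 2.46 Å for S8-O9 at the transition state. The product end of the path has a C3-C1 distance of 1.54 Å at the product end of the path and an S8-O9 distance of 1.72 Å.

How far has each new bond come at that point? By bond order is meant the Wiberg bond order in the IAO basis, by charge the IAO charge, at B3LYP-D3(BJ)/def2-SVP. The saddle point carries C3-C1 with a bond order of 0.45 at the transition state and S8-O9 with a bond order of 0.28. C3-C1 has made 48% of its change in bond order, and S8-O9 has made 33% of its change in bond order. The two bonds that lose order are still present there, with C3-N4 with a bond order of 1.95 and C1-O9 with a bond order of 1.49.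

Where does this point lie between reactants and product? The two forming bonds have made 40% of their change in bond order on average, and the saddle point is central. Does an intermediate interrupt the way? The path runs in one stage.

Now the open question on the electrons: which partner supplies them? In the calculation, partner A has given up 0.17 e of charge at the transition state, and partner B has taken up 0.17 e of charge at the transition state.

How high is the pass, and where does the step end? What follows is electronic energy at ωB97M-V/def2-TZVP on geometries from B3LYP-D3(BJ)/def2-SVP in the gas phase, with each barrier counted from the separated molecules, wherever nothing else is named. The climb comes out as a 14.2 kcal/mol barrier above the separated molecules, in electronic energy at ωB97M-V/def2-TZVP//B3LYP-D3(BJ)/def2-SVP in the gas phase. At the far side of the pass stands a -30.0 kcal/mol reaction energy between the separate, relaxed molecules of the two sides, in electronic energy at ωB97M-V/def2-TZVP//B3LYP-D3(BJ)/def2-SVP in the gas phase.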